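`[Au+:5]<-1(<-[C:3](C)#[C:4]1c1cc(-c2cnc(N)c(n2)-c2ccc(N)nc2)cnc1[NH2:1])<-[P:2](C1CCCCC1)(C1CCCCC1)C1CCCCC1`

Both sides carry the same tail. A pyrazine ring bears an amino group and an aminopyridine ring, and that whole unit rides along untouched. The methyl group stays on C3. Au5-P2 survives too, with its three cyclohexyl rings on P2. Here is the whole step.

`[Au+:5]<-1(<-[C:3](C)#[C:4]1c1cc(-c2cnc(N)c(n2)-c2ccc(N)nc2)cnc1[NH2:1])<-[P:2](C1CCCCC1)(C1CCCCC1)C1CCCCC1>>[Au:5](<-[P:2](C1CCCCC1)(C1CCCCC1)C1CCCCC1)[C:4]1=[C:3]([NH2+:1]c2c1cc(cn2)-c1nc(c(N)nc1)-c1cnc(cc1)N)C`

Both geometries and energies were obtained with OrbMol v2, a neural network potential.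

I start on the left and read the marks first. Arrows in the drawing mark ligand atoms that lend electrons to the metal, and neighbouring carbons with arrows are held side-on as one unit. At the start Au5 carries tricyclohexylphosphine. C3 and C4 both lean on Au5, and C3-C4 is a triple bond. C4 sits on a pyridine ring. The ring carbon beside it carries the amino group N1, and that carbon also touches the ring nitrogen.

What happens here is the attack of an ortho heteroatom on an aryl alkyne bound to gold.

Now I turn to the other side. In the drawing C3-N1 forms while Au5-C3 breaks. N1, C3, C4 and two pyridine carbons now make a five-membered ring. N1 keeps both hydrogens and wears the positive sign. Au5 sits on C4 alone, and C3-C4 is a double bond. The system is a cation with one charge, taken without a counterion.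

The drawing leaves the shape open. How far apart are N1 and C3 at the top? Has Au5 left C3 by then? Does Au5 tighten on C4? How much of the triple bond remains? How does the angle at C4 open, and does the line through Au5 hold?

I take N1 first. At the top C3-N1 is 2.28 Å, at the finish 1.52 Å. Then I follow the gold. Au5-C3 moves from 2.29 Å through 2.91 Å at the top to 3.19 Å. Au5-C4 passes from 2.28 Å at the outset to 2.11 Å at the top and to 2.07 Å at the finish. Then I check the alkyne carbons. C4-C3 runs from 1.23 Å at the outset to 1.26 Å at the top and to 1.33 Å at the finish. The angle Au5-C4-C3 passes from 75° at the outset to 117° at the top and to 137° at the finish. At the top the angle P2-Au5-C4 is 168°, at the finish 167°.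

OrbMol v2 was built to copy ωB97M-V in def2-TZVPD.

Two questions remain. What does the climb cost? Does the step finish above or below its start?

Barriers count from the starting form, as gas-phase electronic energy; a small network taught on like steps at ωB97M-V/def2-TZVPD adjusted the electronic energies and left the geometries unchanged.

The climb costs an 18.0 kcal/mol barrier.

The path was followed from a single initial conformer.

The step ends 1.8 kcal/mol below its start. I also note 19.8 kcal/mol for the reverse step. Zero-point energy is left out of the electronic energies.

The remaining steps of the cycle were not calculated.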